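What changes between the two sides of this step: `O=C1C=C(F)C(=O)[CH:7]=[CH:5]1.C[C:10](=[O:4])[O:6][OH:3]>>O=C1C=C(F)C(=O)[C@@H:7]2[C@H:5]1[O:3]2.C[C:10]([OH:4])=[O:6]`?

As drawn, from left to right, this step is an epoxidation of an alkene by a peracid (the Prilezhaev reaction).

Start at the reacting carbons, C5 and C7. They are joined by a ring double bond, each carries one hydrogen, and each is bonded to a carbonyl carbon of its own. The ring has six members and two carbonyl groups opposite each other: a quinone. Its fluorine stands on the ring's other double bond, on the carbon bonded to the carbonyl carbon next to C7. The partner is peracetic acid: a methyl group sits on C10, which has a double bond to O4 and a single bond to O6; O6 is bonded to O3, and O3 to H3. On the product side stand an epoxide and acetic acid. In the epoxide, C5-O3 and C7-O3 are new bonds, and they close a three-membered ring of C5, C7 and O3, while C5-C7 drops to a single bond. O3-O6 breaks, and O3 passes to C5 and C7. O3-H3 breaks as well, and H3 passes to O4, where H3-O4 is a new bond. In the acetic acid, C10-O4 drops to a single bond and O6-C10 rises to a double bond.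

Each reaction energy is taken between the separate, relaxed molecules of the two sides; the geometries come from B3LYP-D3(BJ)/def2-SVP and stay the same at both levels; all energies are electronic energies in the gas phase. For this step the calculation gives a reaction energy of -40.3 kcal/mol at B3LYP-D3(BJ)/def2-SVP and of -43.7 kcal/mol at ωB97M-V/def2-TZVP; the shift is -3.4 kcal/mol. For this class (503 counted steps), the median shift is -2.0 kcal/mol, with eight of ten between -2.8 kcal/mol and -1.4 kcal/mol; this step, one of those counted, lies under that span. As to a further step of the class, its reaction energy at B3LYP-D3(BJ)/def2-SVP less 2.0 kcal/mol stands for the one at ωB97M-V/def2-TZVP, give or take 0.8 kcal/mol, as far as that span reaches from the median; that margin is on the change of level alone. Worked on this step, -40.3 kcal/mol less 2.0 kcal/mol makes -42.3 kcal/mol, against -43.7 kcal/mol at ωB97M-V/def2-TZVP; 1.4 kcal/mol apart, outside the margin.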